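Take the two esters as drawn, the isobutyl member `C[CH:2](C)[CH2:3][O:6][C:4](C(F)(F)F)=[O:1]` and the cyclopentylmethyl member `FC(F)(F)[C:4](=[O:1])[O:6][CH2:3][CH:2]1CCCC1`. In both, a trifluoromethyl group sits on the carbonyl carbon C4, and O1 is the carbonyl oxygen. O6 joins C4 to the methylene carbon C3. Next to C3 stands C2, which carries H2. What differs between the two? Only what else C2 carries. In the isobutyl member, C2 bears two methyl groups. In the cyclopentylmethyl member, C2 is itself a member of a five-membered ring. You have changed the surroundings of an atom that loses a bond, then, and nothing in the acid part.

What must happen to these molecules? H2 moves over to O1: H2-O1 forms, H2-C2 breaks and C3-O6 breaks, and the reacting atoms form a ring of six atoms at the transition state. C2-C3 rises to a double bond, O6-C4 rises to a double bond and C4-O1 drops to a single bond. The products are the acid `O=C(O)C(F)(F)F` and an alkene, `C=C(C)C` from the isobutyl member and `C=C1CCCC1` from the cyclopentylmethyl member.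

What would you expect from the structures alone? The forecaster reasoned that the acid part would pull on the carbonyl in the same way in both members, so any difference would have to come from around C2. It expected both tertiary carbons to give up H2 about as readily. The forecaster thought that flattening C2 would ease some eclipsing in the five-membered ring. The forecaster argued that the free methyl groups of the isobutyl member could rotate to support the developing double bond. Both effects were expected to be small and to act in opposite directions. The forecaster concluded that the two barriers would come out about the same, with the cyclopentylmethyl member perhaps marginally lower.

Energies are given in electronic energy at ωB97M-V/def2-TZVP//B3LYP-D3(BJ)/def2-SVP in the gas phase, unless something else is named, and a barrier is counted from the reactant at its lowest located minimum. The blind forecast that the two barriers would come out about the same does not hold: the barrier in electronic energy above the reactant at its lowest located minimum at ωB97M-V/def2-TZVP//B3LYP-D3(BJ)/def2-SVP in the gas phase for the isobutyl member, 51.4 kcal/mol, is higher than that for the cyclopentylmethyl member, 50.0 kcal/mol. Turning to the size of the gap: the blind forecast of 0.6 kcal/mol for the gap between the two barriers in electronic energy above the reactant at its lowest located minimum at ωB97M-V/def2-TZVP//B3LYP-D3(BJ)/def2-SVP in the gas phase came out 0.8 kcal/mol too small. Set the two members side by side, and the barrier in electronic energy above the reactant at its lowest located minimum at ωB97M-V/def2-TZVP//B3LYP-D3(BJ)/def2-SVP in the gas phase of the isobutyl member lies 1.4 kcal/mol above that of the cyclopentylmethyl member.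

Now look at each transition state. The change sits on C2. The bond to ask about is H2-C2, and then H2-O1 and C3-O6. Bond orders are Wiberg bond orders in the IAO basis, at B3LYP-D3(BJ)/def2-SVP. Across these three bonds, the two members are about the same in the H2-O1 distance, the H2-C2 distance, the C3-O6 distance, the share of its change in bond order that H2-O1 has made, the share of its change in bond order that H2-C2 has made and the share of its change in bond order that C3-O6 has made, all at the transition state.

How do the bonds stand against each other within one member? At the transition state of the isobutyl member, C3-O6 is further along than H2-O1. In the other member, C3-O6 is further along than H2-O1 at the transition state of the cyclopentylmethyl member.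

Where on the path does each transition state sit? The transition state is central in both members.

And where does the step end? The reaction energy in electronic energy between the separate, relaxed molecules of the two sides at ωB97M-V/def2-TZVP//B3LYP-D3(BJ)/def2-SVP in the gas phase for the cyclopentylmethyl member, 17.0 kcal/mol, and that for the isobutyl member, 16.9 kcal/mol, are about the same.

What about the method that supplied the geometries? The barrier in electronic energy above the reactant at its lowest located minimum at B3LYP-D3(BJ)/def2-SVP in the gas phase for the cyclopentylmethyl member, 46.2 kcal/mol, is lower than that for the isobutyl member, 48.0 kcal/mol.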